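At the reactant end two separate molecules lie side by side. The first, `C=C[C:5]#[N+:3][O-:2]`, carries a vinyl group on C5; C5 is drawn with a triple bond to the positively charged N3, and N3 holds the negatively charged O2. The second, `O=C1C=CC(=O)N1C[CH:6]=[CH2:4]`, is a five-membered imide ring whose nitrogen bears an allyl group, and the terminal double bond of that allyl group is C6-C4. The product `C=C[C:5]1=[N:3][O:2][CH2:4][C@H:6]1CN1C(=O)C=CC1=O` contains a new five-membered ring built from O2, N3, C5, C6 and C4. Reading the two sides against each other gives the list of changes. C5-C6 forms and O2-C4 forms. C5-N3 drops to a double bond, and C6-C4 drops to a single bond. C6 becomes a stereocentre that carries the methylene link to the imide nitrogen, while the vinyl group on C5 and the double bond inside the imide ring are drawn the same on both sides. At the transition state the reacting atoms close a ring of five atoms.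

Several questions are open. Does the path run through an intermediate? Where on the path does the transition state lie, and how high is it? How long are the two new bonds at given points of the way?

Two conventions are needed for the answers: by bond order is meant the Wiberg bond order in the IAO basis, and unless something else is named, an energy here is an electronic energy at B3LYP-D3(BJ)/def2-SVP in the gas phase, and a barrier is counted from the complex of the two partners. On the number of stages, the path runs in one stage.

The place to look on the way up is the pair of gaps between the two molecules, one at the carbon end and one at the oxygen end of the three-atom unit. In the calculation, 25% into the stretch of the path in which the bonds change, the electronic energy at B3LYP-D3(BJ)/def2-SVP in the gas phase stands at 16.1 kcal/mol above the complex of the two partners; C5-C6 is 2.34 Å long (bond order 0.19), O2-C4 is 2.37 Å long (0.16).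

The next thing to locate is the top of the profile. According to the computed path, the transition state comes at 35% of the stretch of the path in which the bonds change, and judged by how far the bond changes have come, the transition state is early. The height of this saddle point comes out as a barrier of 17.1 kcal/mol in electronic energy above the complex of the two partners at B3LYP-D3(BJ)/def2-SVP in the gas phase. A single-point energy on the same geometries gives a barrier of 19.9 kcal/mol in electronic energy above the complex of the two partners at ωB97M-V/def2-TZVP//B3LYP-D3(BJ)/def2-SVP in the gas phase.

Beyond the top, each new bond can be asked where it passes its midpoint. For the carbon-carbon contact, C5-C6 is half changed at 48% of the stretch of the path in which the bonds change; for the oxygen-carbon contact, O2-C4 is half changed at 55% of that stretch.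

What remains is the product end, where the ring atoms stand close to their final places and the two new bonds can be read once again by length and bond order. There, 97% into the stretch of the path in which the bonds change, the electronic energy at B3LYP-D3(BJ)/def2-SVP in the gas phase stands at 25.0 kcal/mol below the complex of the two partners; C5-C6 is 1.58 Å long (bond order 0.94), O2-C4 is 1.66 Å long (0.83).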